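`FC(F)(F)c1cs[c:5]([N:6]=[N+:1]=[N-:7])[n:4]1`

The question is which atoms of this step gain a bond and what stands at them. An azide group sits on C5, and the ring nitrogen N4 stands next to C5, in the reaction `FC(F)(F)c1cs[c:5]([N:6]=[N+:1]=[N-:7])[n:4]1>>FC(F)(F)c1cs[c:5]2[n:6][n:1][n:7][n:4]12`. The step drawn here, read from left to right, is an azide-tetrazole ring closure.

The reactant is a thiazole, a five-membered ring of sulfur, nitrogen and three carbons, with a trifluoromethyl group on one of those carbons. That carbon is bonded to N4, and sulfur is bonded to C5. The azide chain runs from C5 through N6 and N1 to N7, with a formal plus charge on N1 and a formal minus charge on N7. The product is a fused bicycle of two five-membered rings that share one carbon-nitrogen bond, and it carries no formal charge. The new ring consists of C5, N6, N1, N7 and N4, and the bond shared with the sulfur ring is C5-N4. The one new bond is N4-N7, which closes this ring by joining the end of the chain to the ring nitrogen. No bond is lost. As drawn, C5-N6 rises to a double bond, and C5-N4 and N6-N1 each drop to a single bond. N4 ends up bonded to C5, to N7 and to the carbon bearing the trifluoromethyl group.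

One set of geometries, optimised at B3LYP-D3(BJ)/def2-SVP, serves both levels; the energies are electronic, in the gas phase; each reaction energy is taken between the reactant and the product, each at its lowest located minimum. This step's reaction energy is 7.5 kcal/mol at M06-2X/def2-TZVP and 4.3 kcal/mol at ωB97M-V/def2-TZVP; the shift is -3.2 kcal/mol. For this class (401 counted steps), shifts run from -2.9 kcal/mol to -2.2 kcal/mol in eight cases of ten, with a median of -2.4 kcal/mol; this step, one of those counted, lies under that span. On a further step of the class, the class's rule gives that step's reaction energy at ωB97M-V/def2-TZVP as the one at M06-2X/def2-TZVP less 2.4 kcal/mol, give or take 0.5 kcal/mol, that span's farthest reach from its median; such a margin covers the move from one level to the other and says nothing of the error left at the second. This step by the rule: 7.5 kcal/mol less 2.4 kcal/mol comes to 5.1 kcal/mol, where ωB97M-V/def2-TZVP gives 4.3 kcal/mol, a gap of 0.8 kcal/mol, outside the margin.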